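Let us begin with what the drawing gives us. In `[CH2:5]=[C:1](C)[N+](=O)[O-]`, C1 carries a nitro group and a methyl group, and C5 is a bare methylene end joined to C1 by a double bond. Its partner is `[O:9]=[C:2]([O:7][OH:4])c1cccc([N+](=O)[O-])c1`, whose benzene ring bears a nitro group and also C2, and C2 holds the carbonyl oxygen O9 and the peroxide oxygens O7 and O4, with H4 on O4. We write the whole step with its labels on the board: `C[C:1]([N+](=O)[O-])=[CH2:5].O=[N+]([O-])c1cccc([C:2](=[O:9])[O:7][OH:4])c1>>C[C@@:1]1([N+](=O)[O-])[CH2:5][O:4]1.O=[N+]([O-])c1cccc([C:2]([OH:9])=[O:7])c1`.

As drawn, from left to right, this step is an epoxidation of an alkene by a peracid (the Prilezhaev reaction).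

Reading across the arrow, we see O4 end up bonded to both C1 and C5 in the epoxide, and H4 end up on O9. C1-O4, C5-O4 and H4-O9 form, while O4-O7 and O4-H4 break. C1-C5 drops to a single bond, as does C2-O9, and O7-C2 rises to a double bond.

How high should the climb be? The forecaster reasoned that O4 should arrive as an electrophile. It thought the nitro group on C1 should make the alkene a poor nucleophile. The methyl group on C1 was thought to give back too little to offset that. The nitro group on the ring should sharpen the peracid and win back part of the penalty. The barrier should then come from the balance of those two nitro groups. For the overall energy, the forecaster reasoned that a weak peroxide bond should be traded for two carbon-oxygen bonds. The well stabilised acid should add to that gain, and the step was expected to run downhill.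

Now we need an energy. The level is ωB97M-V/def2-TZVP//B3LYP-D3(BJ)/def2-SVP in the gas phase, the energies are given in electronic energy and a barrier is counted from the separated molecules, unless something else is named. For the saddle point the calculation gives a barrier of 26.4 kcal/mol at ωB97M-V/def2-TZVP//B3LYP-D3(BJ)/def2-SVP in the gas phase, in electronic energy, above the separated molecules. The blind forecast of 22.0 kcal/mol for the barrier in electronic energy above the separated molecules at ωB97M-V/def2-TZVP//B3LYP-D3(BJ)/def2-SVP in the gas phase turned out 4.4 kcal/mol too low.

We now start the count at the complex of the partners, where the same saddle point stands at a barrier of 32.5 kcal/mol at ωB97M-V/def2-TZVP//B3LYP-D3(BJ)/def2-SVP in the gas phase, in electronic energy, above the complex of the two partners. Counted from the complex of the two partners the barrier in electronic energy at B3LYP-D3(BJ)/def2-SVP in the gas phase is 10.2 kcal/mol higher than counted from the separated molecules. One caution: in a basis of this size each partner borrows the other's basis functions once the two are close, which lowers the complex and the transition state by a few kcal/mol against the separated molecules (basis-set superposition).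

Next we keep the geometries and change the level. On the geometries optimised at B3LYP-D3(BJ)/def2-SVP, the saddle point's and those of the minima on both sides, the barrier in electronic energy above the separated molecules in the gas phase comes to 15.1 kcal/mol at B3LYP-D3(BJ)/def2-SVP, 28.4 kcal/mol at M06-2X/6-31G(d), 30.6 kcal/mol at M06-2X/def2-TZVP, 25.0 kcal/mol at ωB97X-D/def2-SVP and 26.4 kcal/mol at ωB97M-V/def2-TZVP.

We take the shifts on the board one at a time. With B3LYP-D3(BJ)/def2-SVP as the reference, M06-2X/6-31G(d)//B3LYP-D3(BJ)/def2-SVP gives a barrier, counted from the separated molecules, that is 13.3 kcal/mol higher, in electronic energy in the gas phase. Staying with that functional, with B3LYP-D3(BJ)/def2-SVP as the reference, M06-2X/def2-TZVP//B3LYP-D3(BJ)/def2-SVP gives a barrier, counted from the separated molecules, that is 15.5 kcal/mol higher, in electronic energy in the gas phase. For the remaining entry, with B3LYP-D3(BJ)/def2-SVP as the reference, ωB97X-D/def2-SVP//B3LYP-D3(BJ)/def2-SVP gives a barrier, counted from the separated molecules, that is 9.9 kcal/mol higher, in electronic energy in the gas phase.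

Where does the step lead? We find a -51.1 kcal/mol reaction energy at ωB97M-V/def2-TZVP//B3LYP-D3(BJ)/def2-SVP in the gas phase, in electronic energy, between the separate, relaxed molecules of the two sides. The path has a -55.4 kcal/mol reaction energy at ωB97M-V/def2-TZVP//B3LYP-D3(BJ)/def2-SVP in the gas phase, in electronic energy, between the minima at the two ends of the path. The geometry's own level returns a -53.3 kcal/mol reaction energy at B3LYP-D3(BJ)/def2-SVP in the gas phase, in electronic energy, between the minima at the two ends of the path. The blind forecast of -50.0 kcal/mol for the reaction energy in electronic energy between the separate, relaxed molecules of the two sides at ωB97M-V/def2-TZVP//B3LYP-D3(BJ)/def2-SVP in the gas phase turned out 1.1 kcal/mol too high, which counts as a hit.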